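Look at the reacting atoms in `c1ccc(Cn2c(c3c(n(C)c2=O)[n:2]cc(c3)C(OCC)=O)=O)cc1.C=C[CH2:3][Br:6]>>C([CH2:3][n+:2]1cc(C(OCC)=O)cc2c(=O)n(c(n(c12)C)=O)Cc1ccccc1)=C.[Br-:6]`. N2 is a ring nitrogen of the substrate. On one side it is bonded to a ring carbon that stands next to the carbon with the ester group, and on the other to a ring-fusion carbon that bears the nitrogen with the methyl group. C3 is the methylene carbon of the allyl bromide, and it carries Br6 and the vinyl group.

Which bonds change? N2-C3 forms and C3-Br6 breaks. What happens here is a substitution of halide by the ring nitrogen of a pyridine-type heteroarene.

What should this cost? The forecaster reasoned that a neutral pair would become a cation and an anion, and that the electronic energy would have to pay for this separation. It judged N2 a poor nucleophile because the ester group and the fused ring with its carbonyl groups would draw density away. The forecaster argued that the vinyl group should help the transition state and that bromide should leave readily. The forecaster concluded that these effects would cancel only partly.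

What shape should the transition state have? The forecaster reasoned that ions would form only at considerable cost, so the transition state should be late. The forecaster expected C3-Br6 to be stretched well beyond its normal length, and it expected N2-C3 to be fairly short.

Now the pictures themselves. The reactant has C3-Br6 of length 1.96 Å in the path's first minimum, and the product has N2-C3 at 1.51 Å at the product end of the path. The optimised saddle point has 1.88 Å for N2-C3 and 2.66 Å for C3-Br6 in the transition structure. The guess of 2.00 Å for N2-C3 is 0.12 Å longer than the calculated value. On the side of the bromine, the forecast of 2.50 Å for C3-Br6 is 0.16 Å shorter than the calculated value.

How much bonding is present there? Wiberg bond orders and charges were computed with GFN2-xTB. The computation finds an N2-C3 bond order of 0.45 in the transition structure and a C3-Br6 bond order of 0.34.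

Which partner gives electrons? The substrate has given up charge at the saddle point, and the allyl bromide has taken up charge at the transition state.

How high is the climb? The origin of geometries and energies is a neural network potential, OrbMol v2. The measure is gas-phase electronic energy, from the two partners' complex, save where noted. The calculation comes to a barrier of 47.0 kcal/mol. The blind forecast of 30.0 kcal/mol for the barrier lies 17.0 kcal/mol under the calculated value. The path started from one initial conformer. The potential mimics ωB97M-V with def2-TZVPD.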